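The forecaster saw the drawn structures, the list of bonds that change, the level and the medium, and no number of the calculation. The reactant is `C/[CH:2]=[CH:7]/[CH2:8][O:1]/[CH:3]=[CH:5]/c1ccoc1`, the product `C[C@@H:2]([CH:7]=[CH2:8])[C@@H:5](c1ccoc1)[CH:3]=[O:1]`. In the reactant the oxygen O1 links two fragments. On one side stands the allyl fragment of C8, C7 and C2, and C2 carries a methyl group. On the other side stands the vinyl fragment of C3 and C5, and C5 carries a furyl ring. In the product C5 is joined to C2, O1 is no longer joined to C8, and O1 belongs to an aldehyde group on C3. One bond forms and one bond breaks: C5-C2 forms, O1-C8 breaks. Around them the drawn double bonds move. C3-O1 rises to a double bond and C8-C7 rises to a double bond. C5-C3 drops to a single bond and C7-C2 drops to a single bond. The six reacting atoms make up a ring of six at the transition state, and its shape is a chair.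

From the structures alone the forecaster reasoned that the whole change would happen in one sigmatropic shift. The forecaster thought that the furyl group would donate into the vinyl ether fragment and would stabilise the character developing on C5. That should bring the barrier somewhat under the value of an unsubstituted allyl vinyl ether. The methyl group on C2 was expected to help the developing bond slightly and to cost a little as well. The forecaster assumed that gas-phase electronic energies from a hybrid functional would sit somewhat high. On the geometry, the forecaster pictured the breaking carbon-oxygen bond as stretched beyond a normal single bond, while the forming carbon-carbon bond would still be long. With the two substituents in place the forming bond should be somewhat longer and the breaking bond slightly shorter than in the parent system. The position of the transition state along the path was expected to be central.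

The geometry comes first. For the new carbon-carbon bond the optimised saddle point has a C5-C2 distance of 2.46 Å at the transition state, against a C5-C2 distance of 1.55 Å at the product end of the path. The blind forecast of 2.30 Å for C5-C2 at the transition state came out 0.16 Å too short. The carbon-oxygen bond begins with an O1-C8 distance of 1.43 Å at the reactant end of the path, and the saddle point shows an O1-C8 distance of 2.05 Å at the transition state. For this second length, the forecast of 1.95 Å for O1-C8 came out 0.10 Å too short, which counts as a hit.

How far has each bond come by then? A note on the measures used: the bond orders are of Wiberg's kind, in the IAO basis and the charges are IAO charges, at B3LYP-D3(BJ)/def2-SVP. The two bonds carry a bond order of 0.26 for C5-C2 at the transition state and a bond order of 0.33 for O1-C8. In terms of progress, C5-C2 stands at 27% of its change in bond order, and O1-C8 stands at 64% of its change in bond order. O1-C8 is further along than C5-C2 at the transition state. The four bonds that change only their order are found with a bond order of 1.47 for C3-O1 at the transition state, a bond order of 1.45 for C8-C7 and a bond order of 1.40 for C5-C3; the fourth has a bond order of 1.48 for C7-C2. The motion across the saddle point belongs to a single imaginary frequency of 340i cm-1, and the path has a single stage. For the forming and breaking pair, on average the two forming and breaking bonds stand at 46% of their change in bond order at the transition state. As to where the saddle point lies along the path, the blind forecast that the transition state would be central holds: the saddle point is central.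

The energies remain, and their convention is this: barriers are counted from the minimum at the reactant end of the path; unless something else is named they are given in electronic energy, in the gas phase, at ωB97M-V/def2-TZVP//B3LYP-D3(BJ)/def2-SVP. The product end of the path is reached with a -14.1 kcal/mol reaction energy in electronic energy between the minima at the two ends of the path at ωB97M-V/def2-TZVP//B3LYP-D3(BJ)/def2-SVP in the gas phase. The height of the saddle point depends on the functional: on the geometries optimised at B3LYP-D3(BJ)/def2-SVP, the saddle point's and those of the minima on both sides, the barrier in electronic energy above the minimum at the reactant end of the path in the gas phase comes to 23.4 kcal/mol at B3LYP-D3(BJ)/def2-SVP, 30.6 kcal/mol at M06-2X/6-31G(d), 30.8 kcal/mol at ωB97X-D/def2-SVP, 29.6 kcal/mol at ωB97X-D/def2-TZVP and 29.7 kcal/mol at ωB97M-V/def2-TZVP. The blind forecast of 27.5 kcal/mol for the barrier in electronic energy above the minimum at the reactant end of the path at ωB97M-V/def2-TZVP//B3LYP-D3(BJ)/def2-SVP in the gas phase came out 2.2 kcal/mol too low.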